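`C=C[N:7]=[N+:6]=[N-:3].C/[CH:2]=[CH:1]/C`

What changes in the ring closure of this azide with an alkene when the methyl group on C2 is replaced by a nitro group?

Start with the drawings, because they already tell you where to look. The methyl member is `C=C[N:7]=[N+:6]=[N-:3].C/[CH:2]=[CH:1]/C>>C=C[N:7]1[N:6]=[N:3][C@@H:1](C)[C@@H:2]1C`, and the nitro member is `C=C[N:7]=[N+:6]=[N-:3].C/[CH:1]=[CH:2]/[N+](=O)[O-]>>C=C[N:7]1[N:6]=[N:3][C@H:1](C)[C@H:2]1[N+](=O)[O-]`. In both, the azide `C=C[N:7]=[N+:6]=[N-:3]` carries a vinyl group on N7, N3 is the terminal nitrogen, and N6 stands between them. On the alkene, C1 bears a methyl group in both members. C2 bears the group that varies: a methyl group in one member, a nitro group in the other. So the change sits directly on an atom that gains a bond. In each product, N7-C2 and N3-C1 are the new bonds, and they close a ring of five atoms: N7, N6, N3, C1 and C2.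

What would the nitro group do to this pairing? The forecaster reasoned that the nitro group would sharply pull down the alkene's empty orbital and that the frontier gap with the azide would narrow. The forecaster judged that the two methyl groups of the other member would give the alkene no such help. The forecaster expected the nitro member to have the lower barrier, and it guessed a size for the gap.

Energies are given in electronic energy at ωB97M-V/def2-TZVP//B3LYP-D3(BJ)/def2-SVP in the gas phase and a barrier is counted from the separated molecules, unless something else is named. The blind forecast that the nitro member would have the lower barrier holds: the barrier in electronic energy above the separated molecules at ωB97M-V/def2-TZVP//B3LYP-D3(BJ)/def2-SVP in the gas phase for the nitro member, 19.8 kcal/mol, is lower than that for the methyl member, 20.9 kcal/mol. On the size of the gap, the blind forecast of 6.0 kcal/mol for the gap by which the nitro member would lie below the other, both barriers taken in electronic energy above the separated molecules at ωB97M-V/def2-TZVP//B3LYP-D3(BJ)/def2-SVP in the gas phase, came out 4.9 kcal/mol too large. Stated as a difference between the members, the barrier in electronic energy above the separated molecules at ωB97M-V/def2-TZVP//B3LYP-D3(BJ)/def2-SVP in the gas phase of the nitro member lies 1.1 kcal/mol below that of the methyl member.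

Now look at the transition states themselves, each with its ring of five reacting atoms. By bond order is meant the Wiberg bond order in the IAO basis, by charge the IAO charge, at B3LYP-D3(BJ)/def2-SVP. Taking the two members as a pair, the transition state is early in both members.

The change sits on C2, and the bond to ask about next is N7-C2. N7-C2 at the transition state of the methyl member, 2.20 Å, is longer than that bond at the transition state of the nitro member, 2.13 Å. On the other carbon, C1, which carries its methyl group in both members, the forming bond is N3-C1. N3-C1 at the transition state of the nitro member, 2.03 Å, is shorter than that bond at the transition state of the methyl member, 2.13 Å. Within each member, the two distances can also be set against each other. For the methyl member, N3-C1 at the transition state of the methyl member, 2.13 Å, is shorter than N7-C2, 2.20 Å. For the nitro member, N7-C2 at the transition state of the nitro member, 2.13 Å, is longer than N3-C1, 2.03 Å.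

The charges on the reacting atoms come next, starting at the carbon with the changed group. The charge on C2 at the transition state of the methyl member, -0.07 e, and that at the transition state of the nitro member, -0.08 e, are about the same. On the neighbouring carbon, the charge on C1 at the transition state of the nitro member, -0.10 e, is more positive than that at the transition state of the methyl member, -0.13 e. On the azide's side, the charge on N7 at the transition state of the methyl member, -0.19 e, is more negative than that at the transition state of the nitro member, -0.16 e.

Where the step ends is the next question. The reaction energy in electronic energy between the separate, relaxed molecules of the two sides at ωB97M-V/def2-TZVP//B3LYP-D3(BJ)/def2-SVP in the gas phase for the methyl member, -34.2 kcal/mol, is lower than that for the nitro member, -33.0 kcal/mol. One further pair of barriers belongs here. The barrier in electronic energy above the separated molecules at B3LYP-D3(BJ)/def2-SVP in the gas phase for the methyl member, 14.1 kcal/mol, and that for the nitro member, 13.7 kcal/mol, are about the same.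

Does the N3-C1 distance at the transition state go along with the barrier in this pair?

In this pair the lower barrier in electronic energy above the separated molecules at ωB97M-V/def2-TZVP//B3LYP-D3(BJ)/def2-SVP in the gas phase goes with the shorter N3-C1 distance at the transition state.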